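`CO[C:4]1=[C:7](OC)[C@H:3](c2ccoc2)[C:6]1=O`

The one bond to be broken is C6-C3 in the reaction as drawn: `CO[C:4]1=[C:7](OC)[C@H:3](c2ccoc2)[C:6]1=O>>CO[C:4](/[C:7](OC)=[CH:3]\c1ccoc1)=[C:6]=O`. As drawn, from left to right, this step is an electrocyclic ring opening of a cyclobutenone to a vinylketene.

The reactant, `CO[C:4]1=[C:7](OC)[C@H:3](c2ccoc2)[C:6]1=O`, has a four-membered ring built from four carbons: C3, C4, C6 and C7. C6 is the carbonyl carbon of the ring and bears a doubly bonded oxygen. C4 and C7 are the two ends of the ring double bond, and each of them bears a methoxy group. C3 is the one saturated carbon of the ring. It bears a hydrogen and a furan ring, joined through a furan carbon that is not bonded to the furan oxygen, and it is a stereocentre as drawn. On one side C3 is bonded to C6, and on the other side to C7, while C4 is bonded to C6 and completes the ring.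

C6-C3 breaks, and this opens the ring. No pair of atoms that stands unbonded in the reactant becomes bonded. The other three bonds change their order. C4-C7 drops to a single bond. C7-C3 rises to a double bond. C6-C4 rises to a double bond.

The product is `CO[C:4](=[C:6]=O)/[C:7](=[CH:3]\c1ccoc1)OC`, an open chain. C6 now stands between two double bonds, one to C4 and one to its oxygen, which makes it a ketene carbon. C3, still bearing its hydrogen and the furan ring, is now an alkene carbon doubly bonded to C7, and its stereocentre is gone.

On geometries from B3LYP-D3(BJ)/def2-SVP throughout: electronic energies in the gas phase, with barriers from the minimum at the reactant end of the path. Between M06-2X/def2-TZVP and ωB97M-V/def2-TZVP this step's barrier moves by +1.0 kcal/mol: from 29.8 kcal/mol to 30.8 kcal/mol. The class's own record, 95 steps computed alike: a median move of +1.0 kcal/mol, eight of ten from +0.6 kcal/mol to +1.5 kcal/mol: this step lies inside that span. Add the class's median to a barrier at M06-2X/def2-TZVP: in eight of ten or more of these steps the sum lay within 0.5 kcal/mol of the barrier at ωB97M-V/def2-TZVP; on a next step of the class allow for as much. For this step too the sum came within the allowance: 30.8 kcal/mol, 0.0 kcal/mol from its barrier at ωB97M-V/def2-TZVP; with nothing added the two barriers lie 1.0 kcal/mol apart; this step is itself among the 95 steps counted.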